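In `COCc1ccc([C:9]#[N+:7][S-:4])cc1.Cl[C:5]#[CH:1]>>COCc1ccc(-[c:9]2[n:7][s:4][cH:1][c:5]2Cl)cc1`, C9 carries a benzene ring with a methoxymethyl group in the para position. C9 is triply bonded to N7, which holds a formal positive charge, and N7 is bonded to S4, which holds a formal negative charge. In the second reactant, C5 carries the chlorine and C1 carries a hydrogen. Two bonds form, C9-C5 and S4-C1: the drawing joins the chlorine-bearing carbon to C9 and the hydrogen-bearing carbon to S4. Both triple bonds of the reactants, C9-N7 and C5-C1, stand as ring bonds in the product. The product carries a five-membered ring, in which the carbon with the chlorine stands next to the carbon with the benzene ring.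

The step drawn here, read from left to right, is a 1,3-dipolar cycloaddition of a nitrile sulfide to an alkyne.

What number belongs to the saddle point of this step? In which kind of energy is it quoted, and from which starting point is it counted? Throughout, the level is ωB97M-V/def2-TZVP//B3LYP-D3(BJ)/def2-SVP in the gas phase and the energies are given in electronic energy, unless something else is named; a barrier is counted from the separated molecules. The comparison begins with the bare electronic energy, which gives a barrier of 12.3 kcal/mol in electronic energy above the separated molecules at ωB97M-V/def2-TZVP//B3LYP-D3(BJ)/def2-SVP in the gas phase. Zero-point energy enters next, with a barrier of 12.6 kcal/mol in electronic energy with zero-point energy above the separated molecules at ωB97M-V/def2-TZVP//B3LYP-D3(BJ)/def2-SVP in the gas phase. Enthalpy is the following kind, with a barrier of 12.2 kcal/mol in enthalpy above the separated molecules at ωB97M-V/def2-TZVP//B3LYP-D3(BJ)/def2-SVP in the gas phase. The step then has a barrier of 23.0 kcal/mol in free energy (harmonic, 1 atm) above the separated molecules at ωB97M-V/def2-TZVP//B3LYP-D3(BJ)/def2-SVP in the gas phase. The treatment of the low modes is the next choice, and it gives a barrier of 23.9 kcal/mol in free energy (low modes after Grimme, 1 atm) above the separated molecules at ωB97M-V/def2-TZVP//B3LYP-D3(BJ)/def2-SVP in the gas phase.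

The standard state of a free energy for a dissolved species is the fixed concentration to which that free energy refers. With this reference, the harmonic treatment gives a barrier of 21.1 kcal/mol in free energy (harmonic, 1 M) above the separated molecules at ωB97M-V/def2-TZVP//B3LYP-D3(BJ)/def2-SVP in the gas phase. The low-mode treatment gives a barrier of 22.0 kcal/mol in free energy (low modes after Grimme, 1 M) above the separated molecules at ωB97M-V/def2-TZVP//B3LYP-D3(BJ)/def2-SVP in the gas phase.

From where is the barrier counted? The minimum at the reactant end of the path offers a second starting point, and from it the calculation finds a barrier of 18.2 kcal/mol in electronic energy above the complex of the two partners at ωB97M-V/def2-TZVP//B3LYP-D3(BJ)/def2-SVP in the gas phase. The same starting point yields a barrier of 18.8 kcal/mol in free energy (low modes after Grimme, 1 atm) above the complex of the two partners at ωB97M-V/def2-TZVP//B3LYP-D3(BJ)/def2-SVP in the gas phase. Counted from the complex of the two partners the barrier in electronic energy at B3LYP-D3(BJ)/def2-SVP in the gas phase is 7.7 kcal/mol higher than counted from the separated molecules. One caution: in a basis of this size each partner borrows the other's basis functions once the two are close, which lowers the complex and the transition state by a few kcal/mol against the separated molecules (basis-set superposition).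

Where does the step lead? The step has a -75.7 kcal/mol reaction energy in electronic energy between the minima at the two ends of the path at B3LYP-D3(BJ)/def2-SVP in the gas phase. The path shows a -84.2 kcal/mol reaction energy in electronic energy between the minima at the two ends of the path at ωB97M-V/def2-TZVP//B3LYP-D3(BJ)/def2-SVP in the gas phase.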